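`C[C:3]1=[C:7](c2cccc(C(F)(F)F)c2)[CH2:8][C:9](=O)[O:1][CH2:5]1`

Groups on the ring, as drawn: a methyl group on C3, a meta-trifluoromethylphenyl group on C7, a carbonyl oxygen on C9, and plain methylene carbons at C5 and C8. The whole step: `C[C:3]1=[C:7](c2cccc(C(F)(F)F)c2)[CH2:8][C:9](=O)[O:1][CH2:5]1>>C[C:3]([C:7](c1cccc(C(F)(F)F)c1)=[CH2:8])=[CH2:5].O=[C:9]=[O:1]`. The step drawn here, read from left to right, is a retro-hetero-Diels-Alder loss of carbon dioxide from a 3,6-dihydro-2-pyranone to a diene.

Notes on the reactant. Its ring has six members: O1, C9, C8, C7, C3, C5, in that order around the ring. C9 is the carbonyl carbon of a ring ester: it bears the unlabelled carbonyl oxygen and is bonded to the ring oxygen O1 and to C8. On its other side O1 is bonded to C5, a methylene carbon that is in turn bonded to C3. C8 is the second methylene carbon, lying between the carbonyl carbon C9 and the alkene carbon C7. The ring's one carbon-carbon double bond is C7-C3, and it is tetrasubstituted: C3 has the methyl group and C5, while C7 has the aryl ring and C8. The aryl ring carries its trifluoromethyl group meta to C7, and none of its bonds change.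

Now the changes. Two ring bonds break, C8-C9 and C5-O1. They flank the O1-C9 link, so C9 and O1 leave the ring as one unit with the carbonyl oxygen. O1-C9 rises to a double bond. C8-C7 rises to a double bond, C3-C5 rises to a double bond, and C7-C3 drops to a single bond. New in the products: carbon dioxide, and an open-chain diene with methylene ends at C5 and C8.

B3LYP-D3(BJ)/def2-SVP, gas phase, for energies, geometries and harmonic frequencies alike; in this class one molecule passes through the saddle point, and both barriers count from the reactant at its lowest located minimum. The energy that vibrations keep at absolute zero, the zero-point energy, differs between starting point and saddle point: that difference is added. The barrier goes from 38.4 kcal/mol in electronic energy to 36.1 kcal/mol with zero-point energy: by -2.3 kcal/mol. 491 reactions counted for the class: a median correction of -2.5 kcal/mol, four in five between -2.8 kcal/mol and -2.1 kcal/mol. Taking 2.5 kcal/mol off the electronic barrier of each of these reactions gave the one with zero-point energy to within 0.4 kcal/mol in at least four cases in five: the margin to keep. 38.4 kcal/mol less 2.5 kcal/mol leaves 35.9 kcal/mol; computed: 36.1 kcal/mol; the gap, 0.2 kcal/mol, lies inside the margin.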